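Start with the bonds that have to be made, and read them off the reaction as drawn: `CC(=O)/[CH:4]=[N+:3](/C)[O-:8].C[C:2](C)=[CH:6]OC(F)(F)F>>CC(=O)[C@@H:4]1[N:3](C)[O:8][C:2](C)(C)[C@@H:6]1OC(F)(F)F`. You need two new bonds, C4-C6 and O8-C2. The drawing shows no bond that breaks outright. C4-N3 drops to a single bond, and C6-C2 drops to a single bond.

Now, who brings what? On the left you have `CC(=O)/[CH:4]=[N+:3](/C)[O-:8]`, where N3 carries the positive charge, O8 the negative charge, and C4, double-bonded to N3, also holds a carbonyl group. A methyl group stands on N3. Beside it you have `C[C:2](C)=[CH:6]OC(F)(F)F`, whose C2 bears two methyl groups and whose C6 bears the trifluoromethoxy group. Follow the labels round `CC(=O)[C@@H:4]1[N:3](C)[O:8][C:2](C)(C)[C@@H:6]1OC(F)(F)F`: C4, N3, O8, C2, C6 and back to C4, and you have a ring of five atoms. C4 keeps its carbonyl group, C6 keeps its trifluoromethoxy group, and O8 now stands on C2. The path we follow is the exo one, with the trifluoromethoxy group as the reference on the alkene, and s-trans at the carbonyl group on C4.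

The step drawn here, read from left to right, is a 1,3-dipolar cycloaddition of a nitrone to an alkene.

One convention for all that comes: the setting, unless another is named: electronic energy, B3LYP-D3(BJ)/def2-SVP, the gas phase, with a barrier measured from the complex of the two partners. And one more: by bond order is meant the Wiberg bond order in the IAO basis.

Now walk along the path from the reactant end, with your eyes on C4, C6, O8 and C2. Where does the transition state lie? The transition state comes at 49% of the stretch of the path in which the bonds change. Keep watching C4-C6 and O8-C2 at that spot: at 49% of the stretch of the path in which the bonds change, the electronic energy at B3LYP-D3(BJ)/def2-SVP in the gas phase is 22.4 kcal/mol above the complex of the two partners, with C4-C6 at 2.21 Å (bond order 0.38), O8-C2 at 2.05 Å (0.36).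

How high is the barrier? The computed climb comes out as a barrier of 22.4 kcal/mol in electronic energy above the complex of the two partners at B3LYP-D3(BJ)/def2-SVP in the gas phase, beside a barrier of 24.8 kcal/mol in electronic energy above the complex of the two partners at ωB97M-V/def2-TZVP//B3LYP-D3(BJ)/def2-SVP in the gas phase.

Which of the two new bonds has come further there? At the transition state, C4-C6 and O8-C2 are about equally far along. How far along is the step as a whole at that point? Early or late is judged here by the bond orders: on average the two forming bonds have come 40% of their way at the transition state (early under 40%, late over 60%), which makes it central; the place on the way, in per cent of the stretch, is a second measure.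

And do C4-C6 and O8-C2 change together or one after the other? Along the path C4-C6 and O8-C2 change together. In figures, C4-C6 is half changed at 55% of the stretch of the path in which the bonds change, and O8-C2 is half changed at 56% of that stretch. The path has a single stage.

Stay with C4-C6 and O8-C2 to the close of the stretch: at 100% of the stretch of the path in which the bonds change, the electronic energy at B3LYP-D3(BJ)/def2-SVP in the gas phase is 8.0 kcal/mol below the complex of the two partners, with C4-C6 at 1.64 Å (bond order 0.91), O8-C2 at 1.53 Å (0.87). From the point at 100% of that stretch the energy has 6.3 kcal/mol yet to fall to the minimum at the product end of the path. The calculation gives a reaction energy of -14.3 kcal/mol in electronic energy between the minima at the two ends of the path at B3LYP-D3(BJ)/def2-SVP in the gas phase.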